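The forecaster saw two drawings, the bonds that change, and the method to be used. It saw no energy, no length and no charge from the calculation.

The starting material is `C[c:3]1[o:8][cH:2][n:9][cH:5]1`, a five-membered ring with a methyl group on C3. The product is `C[C:3](=[O:8])[C@@H:5]1[N:9]=[CH:2]1`, a three-membered ring made of C5, N9 and C2, with an acetyl group hanging from C5. To get from one to the other, C2-O8 breaks and C5-C2 forms. O8 stays on C3 and is drawn there as a carbonyl oxygen in the product. The methyl group is attached to C3 in both drawings.

The forecaster reasoned that the step should cost a great deal of energy, since a five-membered ring would be traded for a three-membered one with only a carbonyl group in return. It reasoned that the barrier would have to exceed that cost, with some extra expected for reshuffling the electrons. The forecaster concluded that the transition state would be late. The forecaster pictured the carbon-oxygen bond as largely gone at that point, and it expected the new carbon-carbon bond to be on its way to its final length. It thought that the oxygen would already stand beyond bonding distance from its carbon, and that the two carbons would sit closer to each other than that.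

Now to the geometry of the saddle point, where the reacting atoms form a ring of four atoms. The new bond comes out of the optimised structure with a C5-C2 distance of 1.92 Å at the transition state, on its way to a C5-C2 distance of 1.46 Å at the product end of the path. The blind forecast of 1.88 Å for C5-C2 at the transition state is 0.04 Å shorter than the calculated value and counts as a hit. The bond that opens starts from a C2-O8 distance of 1.36 Å at the reactant end of the path, and the saddle point has a C2-O8 distance of 2.11 Å at the transition state. On this second length, the forecast of 1.98 Å for C2-O8 is 0.13 Å shorter than the calculated value and counts as a hit.

How far has each bond come? A word on definitions: the charges are IAO charges and the bond orders are of Wiberg's kind, in the IAO basis, at B3LYP-D3(BJ)/def2-SVP. For the bond that opens, C2-O8 has covered 78% of the way to its product bond order at the transition state, and for the one that closes, C5-C2 has covered 38% of the way to its product bond order. In the calculation on average the two forming and breaking bonds stand at 58% of their change in bond order. As to where the saddle point lies on the path, the blind forecast that the transition state would be late does not hold: the saddle point is central.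

That leaves the height of the climb. The convention for the energies is this: barriers are counted from the minimum at the reactant end of the path; unless something else is named they are given in electronic energy, in the gas phase, at ωB97M-V/def2-TZVP//B3LYP-D3(BJ)/def2-SVP. Two other functionals were tried on the same geometries. One gives a 90.6 kcal/mol barrier in electronic energy above the minimum at the reactant end of the path at B3LYP-D3(BJ)/def2-SVP in the gas phase. The other gives a 91.1 kcal/mol barrier in electronic energy above the minimum at the reactant end of the path at M06-2X/def2-TZVP//B3LYP-D3(BJ)/def2-SVP in the gas phase. The reference method yields an 88.7 kcal/mol barrier in electronic energy above the minimum at the reactant end of the path at ωB97M-V/def2-TZVP//B3LYP-D3(BJ)/def2-SVP in the gas phase. The blind forecast of 62.0 kcal/mol for the barrier in electronic energy above the minimum at the reactant end of the path at ωB97M-V/def2-TZVP//B3LYP-D3(BJ)/def2-SVP in the gas phase lies 26.7 kcal/mol under the calculated value.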